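In `C/[N:8]=[N+:9](\C)[N-:6]c1cccc(Cl)c1`, N8 and N9 each carry a methyl group, and N6 carries a phenyl ring with a chlorine at a meta position. In `C[C:1]#[CH:4]`, C1 carries a methyl group and C4 a hydrogen. The product side is `C[N:8]1[N:9](C)[N:6](c2cccc(Cl)c2)[C:1](C)=[CH:4]1`.

As drawn, from left to right, this step is a 1,3-dipolar cycloaddition of an azimine to an alkyne.

What are the two molecules on the left? The azimine is an open chain of three nitrogens, N8, N9 and N6, with N9 in the middle. N8 is joined to N9 by a double bond and N9 to N6 by a single bond; N9 bears a formal positive charge and N6 a formal negative charge. The alkyne is a chain of three carbons, with C1 and C4 joined by the triple bond and C4 at its end.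

What is the molecule on the right? It is a five-membered ring of three nitrogens and two carbons, and it carries no formal charge. The ring runs N8, N9, N6, C1, C4 and back to N8. Each ring nitrogen has three single bonds.

Which bonds are new, and which are gone? Two bonds form, N8-C4 and N6-C1. No bond is gone from the drawing. N8-N9 drops to a single bond, and C4-C1, a triple bond on the left, is a double bond on the right.

What meets at each new bond? N8-C4 joins a nitrogen bearing a methyl group to the carbon bearing the hydrogen. N6-C1 joins the nitrogen bearing the chlorophenyl ring to the carbon bearing a methyl group.

Each reaction energy is taken between the separate, relaxed molecules of the two sides; the geometries come from B3LYP-D3(BJ)/def2-SVP and stay the same at both levels; the energies are electronic, in the gas phase. This step's reaction energy reads -64.0 kcal/mol at B3LYP-D3(BJ)/def2-SVP and -54.5 kcal/mol at B3LYP-D3(BJ)/def2-TZVP, a shift of +9.5 kcal/mol. For this class (413 counted steps), the shift has its median at +9.5 kcal/mol; +7.8 kcal/mol to +11.4 kcal/mol holds eight of ten; among those counted, this step lies inside that span. For a further step in this class, the reaction energy at B3LYP-D3(BJ)/def2-TZVP is estimated as the one at B3LYP-D3(BJ)/def2-SVP plus 9.5 kcal/mol; the margin is 1.9 kcal/mol, that span's farthest reach from its median; the margin tells how well the one level can stand in for the other in this class, not how accurate either is. Worked on this step, -64.0 kcal/mol plus 9.5 kcal/mol makes -54.5 kcal/mol: the value at B3LYP-D3(BJ)/def2-TZVP, to the tenth.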